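`C[CH:1]=[C:2]=O.FC(F)(F)[CH:3]=[O:4]`

A methyl group sits on C1 of the ketene `C[CH:1]=[C:2]=O`, right next to C2, the carbon that carries the ketene oxygen. A trifluoromethyl group sits on C3 of the aldehyde `FC(F)(F)[CH:3]=[O:4]`, the carbon that carries O4. Side by side, the step as drawn is `C[CH:1]=[C:2]=O.FC(F)(F)[CH:3]=[O:4]>>C[C@H:1]1[C:2](=O)[O:4][C@H:3]1C(F)(F)F`. As drawn, from left to right, this step is a [2+2] cycloaddition of a ketene with a carbonyl compound to a beta-lactone.

The left side holds two molecules: methylketene, with C1 double-bonded to C2 and C2 double-bonded to its oxygen, and trifluoroacetaldehyde, with C3 double-bonded to O4. C1 and C3 each bear one hydrogen as well. The right side holds a single molecule, `C[C@H:1]1[C:2](=O)[O:4][C@H:3]1C(F)(F)F`. Two bonds are new there: C1-C3 forms between the two carbons that carry the substituents, and C2-O4 forms between the central ketene carbon and the aldehyde oxygen. C1-C2 drops to a single bond, and C3-O4 drops to a single bond. The atoms C1, C2, O4 and C3 make up a four-membered ring, with O4 as its one ring oxygen. C2 is the carbonyl carbon of that ring, with its oxygen outside the ring. C1 and C3 are each drawn as a stereocentre with a defined configuration.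

Electronic energies in the gas phase are used throughout; one set of geometries, optimised at B3LYP-D3(BJ)/def2-SVP, serves both levels; reaction energies are differences between the separate, relaxed molecules of the two sides. The reaction energy of this step is -40.4 kcal/mol at B3LYP-D3(BJ)/def2-SVP, -32.8 kcal/mol at B3LYP-D3(BJ)/def2-TZVP; that is a shift of +7.6 kcal/mol. Over 383 counted steps of this class, the same change of level shifts the reaction energy by +6.3 kcal/mol in the median, by +5.4 kcal/mol to +7.4 kcal/mol in eight of ten; this step is among those counted and lies over that span. For a further step of this class, the class's rule gives that step's reaction energy at B3LYP-D3(BJ)/def2-TZVP as the one at B3LYP-D3(BJ)/def2-SVP plus 6.3 kcal/mol, give or take 1.1 kcal/mol, that span's farthest reach from its median; the margin tells how well the one level can stand in for the other in this class, not how accurate either is. On this step: -40.4 kcal/mol plus 6.3 kcal/mol gives -34.1 kcal/mol, where B3LYP-D3(BJ)/def2-TZVP gives -32.8 kcal/mol, a gap of 1.3 kcal/mol, outside the margin. With the geometries unchanged, a better level, ωB97M-V/def2-TZVP, gives this step a reaction energy of -40.0 kcal/mol.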